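Reactant end of the path, nothing touched yet, two separate molecules: `O=[N+]([O-])c1cccc([C:8]#[N+:1][O-:4])c1.COC(=O)[C:5]#[C:9]C(F)(F)F>>COC(=O)[c:5]1[o:4][n:1][c:8](-c2cccc([N+](=O)[O-])c2)[c:9]1C(F)(F)F`. As drawn, from left to right, this step is a 1,3-dipolar cycloaddition of a nitrile oxide to an alkyne.

Start with the left-hand molecule by itself, `O=[N+]([O-])c1cccc([C:8]#[N+:1][O-:4])c1`. Its reacting unit is the chain C8, N1, O4. C8 is triple-bonded to N1, N1 bears the formal plus charge, and O4 bears the formal minus charge and has no other substituent. C8 carries a benzene ring, and that ring has a nitro group in the meta position relative to C8. The carbon end of the chain therefore has an aryl group on it, and the oxygen end is bare.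

Now the partner, `COC(=O)[C:5]#[C:9]C(F)(F)F`. This is an alkyne, C5 triple-bonded to C9, with a substituent on each end and no hydrogen on either. C5 carries the methyl ester group, attached through its carbonyl carbon. C9 carries the trifluoromethyl group. The two ends of the triple bond bear different groups. As drawn, O4 goes to the ester-bearing carbon, and C8 goes to the carbon with the trifluoromethyl group.

Bond bookkeeping. Two bonds form: C8-C9 and O4-C5. None breaks. Writing the product ring with localised bonds, the triple bond C8-N1 drops to a double bond, and the triple bond C9-C5 drops to a double bond. N1-O4 is drawn single on both sides, so I give it no word of change here.

The product is `COC(=O)[c:5]1[o:4][n:1][c:8](-c2cccc([N+](=O)[O-])c2)[c:9]1C(F)(F)F`. It has one new five-membered ring, going round O4, N1, C8, C9, C5 and back to O4, with oxygen and nitrogen adjacent. Every ring carbon carries a group: the ester on C5, the trifluoromethyl on C9, the nitrophenyl on C8. The formal charges on N1 and O4 are gone in the drawing, while those of the nitro group stay. Neither the nitro group nor the ester has a bond among those that change.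

At the saddle point the reacting atoms C8, N1, O4, C5 and C9 form a ring of five atoms. How far have C8-C9 and O4-C5 come at that point?

Counted from the complex of the two partners, the energies are electronic, at B3LYP-D3(BJ)/def2-SVP in the gas phase; how far a bond has come is measured by the share made of its change in Wiberg bond order from end to end of the path. 17.5 kcal/mol up to the saddle point, -72.4 kcal/mol from end to end of the path. The saddle point in numbers: C8-C9 2.22 Å (bond order 0.26) and O4-C5 2.29 Å (bond order 0.20). There the two forming bonds have come 19% of their way on the mean; in its class, 118 steps computed alike, the median is 18% and eight of ten lie between 16% and 20%: this step lies at the upper edge of that span, within a point of its end. These steps split at their median reaction energy, -76.2 kcal/mol: the more downhill half has its saddle points at a median of 17%, the other half at 19%: in this class the bonds have come less far at the saddle points of the more downhill steps; this step is of the less downhill half. Its class beside two others computed alike, in the order of their median reaction energies; each gives that median and the median of how far the bonds have come at the saddle points: this step's own class, 118 steps: -76.2 kcal/mol, 18%; 90 steps of the kind a Wolff rearrangement: -23.2 kcal/mol, 40%; 333 steps of the kind a cheletropic loss of carbon monoxide from a cyclic ketone to a diene: +28.4 kcal/mol, 58%. Within 2 points of the median of this step's class: there lie eight of ten or more of its steps, and so much a next step of the class has to allow for; less far the more downhill that next step is. At the more reliable ωB97M-V/def2-TZVP the median reaction energy for the Wolff rearrangement would be about -33 kcal/mol in place of -23.2 kcal/mol.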